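Bonds to make and break in this step, named by their atom labels, come straight from the drawing: `C[C:6]1(C)[CH:9]=[CH:7][C:4](c2cccc([N+](=O)[O-])c2)=[CH:3][S:1]1>>C[C:6](C)=[CH:9]/[CH:7]=[C:4](/c1cccc([N+](=O)[O-])c1)[CH:3]=[S:1]`. The step drawn here, read from left to right, is a six-electron ring opening of a 2H-thiopyran, in which the bond from sulfur to the saturated ring carbon breaks, to an open-chain thiocarbonyl compound with a cis middle double bond. S1-C6 is the one bond that breaks, and every other change is in a bond between atoms already joined in the reactant. One molecule stands on each side of the arrow. The reactant is a six-membered ring of one sulfur and five carbons, with two carbon-carbon double bonds in it, one ring single bond between them. In that ring S1 is a sulfide sulfur bonded to C3 and C6. C6 carries two methyl groups, C4 carries a meta-nitrophenyl group, and C3, C7 and C9 carry one hydrogen each. Now the double bonds. C9-C7 drops to a single bond. C4-C3 drops to a single bond as well. C6-C9 rises to a double bond, C7-C4 rises to a double bond, and S1-C3 rises to a double bond. Note the count: two double bonds on the left, three on the right. The product is an open chain of three double bonds joined by two single bonds. One end of it is C6 with its two methyl groups, and the other end is S1, a thiocarbonyl sulfur with C3 as its only bonding partner, which makes this end a thioaldehyde. Across C7-C4, the product is drawn with C9 and C3 cis to each other, and the meta-nitrophenyl group trans to C9.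

Throughout this class one molecule becomes another; the geometries, the harmonic frequencies and the energies all come from one level, B3LYP-D3(BJ)/def2-SVP in the gas phase; for both reaction energies the reactant side's energy is taken off the product side's: a difference between the reactant and the product, each at its lowest located minimum; each species counts as an ideal gas at 1 atm, 298.15 K. In electronic energy the reaction energy is 12.9 kcal/mol, in free energy 9.8 kcal/mol: this step's correction comes to -3.1 kcal/mol. This correction is made of -0.1 kcal/mol in zero-point energy and thermal enthalpy and -3.0 kcal/mol in the entropy term. Whatever the class, over 14,077 computed steps in which one molecule becomes another, the largest with 26 non-hydrogen atoms, 0.0 kcal/mol is the median correction, and from -1.7 kcal/mol to +2.8 kcal/mol lie four in five; for any such step of a class not counted here the electronic reaction energy stands as the estimate; margin 2.8 kcal/mol. Counting this class alone, 290 steps give a median correction of -2.8 kcal/mol, four in five between -3.5 kcal/mol and -2.0 kcal/mol; this step's own correction lies inside that range. With the class known, take 2.8 kcal/mol off a further step's electronic reaction energy to get the one in free energy, with a margin of 0.8 kcal/mol (how far that range reaches from its median); neither margin says how accurate a reaction energy is at this level: each measures the spread of the correction. Worked on this step, the rule by the count of molecules keeps 12.9 kcal/mol; computed: 9.8 kcal/mol; 3.1 kcal/mol apart, outside the count's margin of 2.8 kcal/mol. With the class's median instead, 12.9 kcal/mol less 2.8 kcal/mol makes 10.1 kcal/mol, 0.3 kcal/mol away from the computed 9.8 kcal/mol, inside the class's margin of 0.8 kcal/mol; of the two the class's rule lands nearer.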